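Which groups sit on or next to the reacting atoms in `CCC[C:4]#[N+:2][S-:1].c1cncc([C:8]#[CH:3])c1>>CCC[c:4]1[n:2][s:1][cH:3][c:8]1-c1cccnc1`? C4 carries an unbranched propyl group, C8 carries a pyridine ring, the terminal carbon C3 carries a hydrogen, and S1 carries no group at all.

The step drawn here, read from left to right, is a 1,3-dipolar cycloaddition of a nitrile sulfide to an alkyne.

What is each molecule? In the left-hand molecule, C4 is triply bonded to N2, and N2 is singly bonded to S1. As drawn, N2 holds a formal positive charge and S1 a formal negative charge. The right-hand molecule is a pyridine, a six-membered ring with one nitrogen. Its alkyne is attached at a ring carbon separated from the ring nitrogen by one other ring carbon. C8 is the alkyne carbon bonded to that ring, and C3 is the terminal alkyne carbon.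

Which atoms of one molecule meet which atoms of the other? C4 and S1 are the two ends of the nitrile sulfide, and C8 and C3 are the two ends of the alkyne. The drawn product pairs them one way: the C4-C8 bond forms, and the S1-C3 bond forms.

What becomes of the two triple bonds? C4-N2 and C8-C3 are each drawn triple in the reactants, and neither is drawn triple in the product. The sulfur-nitrogen bond remains.

What is new in the product? A five-membered ring closes through S1, N2, C4, C8 and C3, and it carries no formal charge. C4 now bears the propyl group within that ring, and C8 bears the pyridine ring.

Barriers from the separated molecules, in electronic energy, in the gas phase, on geometries optimised at B3LYP-D3(BJ)/def2-SVP.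

From M06-2X/def2-TZVP to ωB97M-V/def2-TZVP this step's barrier goes from 11.8 kcal/mol to 10.0 kcal/mol: by -1.8 kcal/mol.

That move has a median of -1.8 kcal/mol in its class (298 steps computed alike) and runs from -2.5 kcal/mol to -1.2 kcal/mol in eight of ten: this step lies inside that span.

For a next step of this class computed alike: add the class's median to the barrier at M06-2X/def2-TZVP and allow for 0.7 kcal/mol: so near the sum came to the barrier at ωB97M-V/def2-TZVP in eight of ten or more of these steps.

Held against this step: the sum, 10.0 kcal/mol, lies 0.0 kcal/mol from the barrier at ωB97M-V/def2-TZVP, 10.0 kcal/mol: inside the allowance.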